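Notes to self on this one. To start with the frontier orbitals, the two molecules need names: partner A is `[O-:8][N+:6]#[C:5]Cl`, which bears C5, N6 and O8, and partner B is `C[C:4](=[S:9])C1CC1`, which bears C4 and S9. Partner A brings the HOMO of partner A at -7.2 eV at B3LYP-D3(BJ)/def2-SVP and the LUMO of partner A at -0.6 eV at B3LYP-D3(BJ)/def2-SVP. Partner B brings the HOMO of partner B at -5.8 eV at B3LYP-D3(BJ)/def2-SVP and the LUMO of partner B at -1.8 eV at B3LYP-D3(BJ)/def2-SVP.

Now the step as drawn: `Cl[C:5]#[N+:6][O-:8].C[C:4](C1CC1)=[S:9]>>C[C@:4]1(C2CC2)[O:8][N:6]=[C:5](Cl)[S:9]1`. As drawn, from left to right, this step is a 1,3-dipolar cycloaddition of a nitrile oxide to a thiocarbonyl group.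

Reading the left side: C5 carries the chlorine and is triple-bonded to N6, and N6, formally positive, carries O8, formally negative. In partner B, C4 is double-bonded to S9, and C4 also carries a methyl group and a cyclopropyl ring. Reading the right side: a five-membered ring of C4, O8, N6, C5 and S9, with the chlorine still on C5 and both carbon groups still on C4. Two bonds form, C5-S9 and O8-C4. C5-N6 drops to a double bond and S9-C4 drops to a single bond.

Open points: which partner gives electrons to which? How long are the forming bonds at the transition state, and where does that point lie between reactants and product? What does each partner pay to get into shape, and how high is the climb?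

On the electron question, the gap from the HOMO of partner A to the LUMO of partner B at B3LYP-D3(BJ)/def2-SVP, 5.4 eV, and the gap from the HOMO of partner B to the LUMO of partner A at B3LYP-D3(BJ)/def2-SVP, 5.2 eV, are about the same.

Geometry next. At the saddle point the reacting atoms form a ring of five atoms. The optimised structure has 2.52 Å for C5-S9 and 2.46 Å for O8-C4 at the transition state. The path ends with C5-S9 at 1.77 Å at the product end of the path and O8-C4 at 1.45 Å.

Bond orders come next. Charges are IAO charges and bond orders are Wiberg bond orders in the IAO basis, at B3LYP-D3(BJ)/def2-SVP. How far has each new bond come? The saddle point carries a C5-S9 bond order of 0.22 at the transition state and an O8-C4 bond order of 0.15. Among the bonds already present, the calculation has a C5-N6 bond order of 2.11, an S9-C4 bond order of 1.59 and an O8-N6 bond order of 1.41. The two forming bonds have made 19% of their change in bond order on average. This is an early transition state, and the path has a single stage. The saddle point also has a single imaginary frequency of 258i cm-1.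

Now for the energies. Unless something else is named, barriers are counted from the separated molecules and given in free energy (harmonic, 1 atm), in the gas phase, at B3LYP-D3(BJ)/def2-TZVP//B3LYP-D3(BJ)/def2-SVP. What does the bending cost? The electronic distortion energy of partner B at B3LYP-D3(BJ)/def2-SVP in the gas phase, 1.9 kcal/mol, is smaller than that of partner A, 9.1 kcal/mol. Against these costs stands an electronic interaction energy of -12.6 kcal/mol between the two distorted partners at the transition state at B3LYP-D3(BJ)/def2-SVP in the gas phase.

How high is the climb, then? The calculation arrives at a barrier that comes to 14.2 kcal/mol in free energy (harmonic, 1 atm) above the separated molecules at B3LYP-D3(BJ)/def2-TZVP//B3LYP-D3(BJ)/def2-SVP in the gas phase. The step closes with a reaction energy that comes to -25.0 kcal/mol in free energy (harmonic, 1 atm) between the separate, relaxed molecules of the two sides at B3LYP-D3(BJ)/def2-TZVP//B3LYP-D3(BJ)/def2-SVP in the gas phase. For steps of this kind the more reliable ωB97M-V/def2-TZVP puts the reaction energy about 10 kcal/mol lower than B3LYP-D3(BJ)/def2-TZVP does, which would make it about -35 kcal/mol in free energy for this step.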